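`O=[S:5]1(=O)[CH2:8][CH:6]=[CH:7][C@@H:9]1C1CCC1`

Notes on this one, for later. S5 carries two oxygens and sits in a five-membered ring between C8 and C9. C8 is a plain methylene; C9 is a methine with a cyclobutyl group on it. The double bond of the ring lies between C6 and C7, with C6 next to C8 and C7 next to C9. As drawn, `O=[S:5]1(=O)[CH2:8][CH:6]=[CH:7][C@@H:9]1C1CCC1` goes to sulfur dioxide and the diene `[CH2:8]=[CH:6]/[CH:7]=[CH:9]/C1CCC1`. So the ring has to open at sulfur: C8-S5 and C9-S5 both break. C8-C6 rises to a double bond, C7-C9 rises to a double bond, and C6-C7 drops to a single bond. Sulfur leaves with both of its oxygens.

From the structures alone one would expect a retro-cycloaddition, with six electrons moving in a cyclic array. The forecaster reasoned that both ring bonds to sulfur would loosen in the same transition state, so the path should run in one stage with no intermediate. The forecaster argued that the secondary carbon C9 would bear partial radical or cationic character more easily as its bond to sulfur lengthened. It also thought that the cyclobutyl group would press on the oxygens and favour earlier relief on that side. It concluded that C9-S5 would change before C8-S5 along the path. The forecaster expected a central transition state, with both carbon-sulfur distances stretched and the diene partly formed. It reasoned that the breaking of two strong bonds to sulfur would come before much of the gain in conjugation. The forecaster assumed that extrusions of this kind would need only modest heating, and it expected a barrier in the range that such heating would allow. The alkyl group on C9 should lower that barrier slightly relative to the bare parent.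

Now the path itself. What follows is electronic energy at B3LYP-D3(BJ)/def2-SVP in the gas phase wherever nothing else is named, with each barrier counted from the minimum at the reactant end of the path. By bond order is meant the Wiberg bond order in the IAO basis. The thing to watch along the way is the pair of bonds from S5 to its two ring carbons. On the climb, at 26% of the stretch of the path in which the bonds change the electronic energy at B3LYP-D3(BJ)/def2-SVP in the gas phase is 12.3 kcal/mol above the minimum at the reactant end of the path, with C8-S5 at 2.02 Å (bond order 0.61), C9-S5 at 2.16 Å (0.52).

Where on the path does the saddle point sit? The transition state lies at 45% of the stretch of the path in which the bonds change, and the blind forecast that the transition state would be central holds: judged by how far the bond changes have come, the transition state is central. The saddle point stands at a 17.7 kcal/mol barrier in electronic energy above the minimum at the reactant end of the path at B3LYP-D3(BJ)/def2-SVP in the gas phase. Beside that figure stands a 30.9 kcal/mol barrier in electronic energy above the minimum at the reactant end of the path at ωB97M-V/def2-TZVP//B3LYP-D3(BJ)/def2-SVP in the gas phase. The blind forecast of 33.0 kcal/mol for the barrier in electronic energy above the minimum at the reactant end of the path at B3LYP-D3(BJ)/def2-SVP in the gas phase lies 15.3 kcal/mol over the calculated value.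

Do the two sulfur bonds go together or one after the other? C9-S5 reaches half of its change at 39% of the stretch of the path in which the bonds change, and C8-S5 reaches half of its change at 45% of that stretch. The blind forecast that C9-S5 would change before C8-S5 along the path has the numbers leaning in its favour: they put C9-S5 ahead, though not by enough on every measure for a firm call.

Down the far side, the same two bonds are the thing to look at. At 75% of the stretch of the path in which the bonds change the electronic energy at B3LYP-D3(BJ)/def2-SVP in the gas phase is 11.7 kcal/mol above the minimum at the reactant end of the path, with C8-S5 at 2.68 Å (bond order 0.11), C9-S5 at 2.66 Å (0.11). For the route as a whole, the blind forecast that the path would run in one stage holds: the path runs in one stage.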